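`C1CNc2ncnc(Nc3ccc(NC(Nc4cc(C(C)(C)C)on4)=O)[c:5]c3OC[CH:1]=[CH2:7])c2O1`

The bonds at issue are C1-C5 and C7-C1, in the step `C1CNc2ncnc(Nc3ccc(NC(Nc4cc(C(C)(C)C)on4)=O)[c:5]c3OC[CH:1]=[CH2:7])c2O1>>O=C(Nc1[c:5]2[C@@H:1]([CH2:7])COc2c(Nc2c3OCCNc3ncn2)cc1)Nc1noc(C(C)(C)C)c1`. C1-C5 is the new bond, and it joins two carbons of the same molecule. C7-C1 falls to a single bond, and no bond is drawn as broken. The change drawn is a closure of a five-membered ring by an aryl radical at an allyl group.

In the reactant, C5 is a ring carbon that bears no hydrogen and carries the unpaired electron. Its two neighbours in that ring are the carbon bearing the ether oxygen and the carbon bearing the nitrogen of the urea group. The ether oxygen holds a methylene group, and this methylene group holds C1, the inner carbon of the double bond; C7 is the terminal methylene carbon. In the product, C1 is bonded to C5, to the methylene carbon of the new ring and to C7, which stands outside the ring and carries the unpaired electron.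

The drawing leaves several matters open. How far apart are C1 and C5 at the saddle point? How much has C7-C1 stretched there? How high is the barrier, and where does the step end?

The transition state shows a C1-C5 length of 2.31 Å in the transition state and a C7-C1 distance of 1.35 Å at the saddle. Beside these stands a C7-C1 distance of 1.32 Å at the reactant end of the path. The ring-closed structure has C1-C5 measuring 1.52 Å at the product end and a C7-C1 distance of 1.49 Å in the path's last minimum.

For the energies, the zero is the minimum on the reactant side, with gas-phase free energy (low modes after Grimme, 298 K, 1 atm). OrbMol v2 (a neural network potential) gave structures and energies. The closure carries a barrier of 5.0 kcal/mol. The balance of the step is a -32.3 kcal/mol reaction energy from the first minimum to the last. The path was followed from a single starting conformer. The potential approximates ωB97M-V with def2-TZVPD.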